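`C[CH:8]=[C:6]=O.CC[CH:1]=[O:4]`

Both reactions start from propanal, `CC[CH:1]=[O:4]`, and a ketene that carries one varied group on its terminal carbon C8. In the methyl member the ketene is `C[CH:8]=[C:6]=O`, with a methyl group and a hydrogen on C8. In the fluoro member it is `O=[C:6]=[CH:8]F`, with a fluorine atom and a hydrogen on C8. C8 is itself a reacting atom, so the varied group sits directly on an atom that gains a bond. The ethyl group on C1 is common to both members. The two new bonds are C8-C1 and C6-O4, and they close a ring made of C1, C8, C6 and O4.

What should the group on C8 do to the barrier? The forecaster reasoned that fluorine would pull electron density from C8 and make C6 more electrophilic toward O4. It reasoned that fluorine would also stabilise negative charge gathering on C8 at the saddle point. Methyl was thought to do the opposite on both counts. The forecaster concluded that the fluoro member would have the lower barrier, and it guessed a size for the gap between the two.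

Throughout, barriers are counted from the separated molecules; unless something else is named they are given in electronic energy, in the gas phase, at ωB97M-V/def2-TZVP//B3LYP-D3(BJ)/def2-SVP. The blind forecast that the fluoro member would have the lower barrier holds: the barrier in electronic energy above the separated molecules at ωB97M-V/def2-TZVP//B3LYP-D3(BJ)/def2-SVP in the gas phase for the methyl member, 23.1 kcal/mol, is higher than that for the fluoro member, 11.8 kcal/mol. As to the size of the gap, the blind forecast of 4.0 kcal/mol for the gap by which the fluoro member would lie below the other, both barriers taken in electronic energy above the separated molecules at ωB97M-V/def2-TZVP//B3LYP-D3(BJ)/def2-SVP in the gas phase, came out 7.3 kcal/mol too small.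

How far apart do the two members stand? The barrier in electronic energy above the separated molecules at ωB97M-V/def2-TZVP//B3LYP-D3(BJ)/def2-SVP in the gas phase of the methyl member lies 11.3 kcal/mol above that of the fluoro member. For a second pair of barrier values, the barrier in electronic energy above the separated molecules at B3LYP-D3(BJ)/def2-SVP in the gas phase for the methyl member, 19.3 kcal/mol, is higher than that for the fluoro member, 8.3 kcal/mol.

What do the two saddle points look like? The group stands on C8, and the bond that C8 gains is C8-C1. The next thing to ask is how long that bond is in each member. C8-C1 at the transition state of the fluoro member, 2.45 Å, is longer than that bond at the transition state of the methyl member, 2.41 Å.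

Bond orders give a second measure of each saddle point, and here bond orders are Wiberg bond orders in the IAO basis, at B3LYP-D3(BJ)/def2-SVP. How far have the new bonds come? The mean share of their change in bond order that the two forming bonds have made at the transition state of the fluoro member, 30%, is smaller than that at the transition state of the methyl member, 39%. Where do the two saddle points stand on the path? The transition state is early in both members. How evenly do the two new bonds change? The synchronicity at the transition state of the fluoro member, 0.77, and that at the transition state of the methyl member, 0.77, are about the same.

Where does each step end? Each product has C8 in the closed ring, bearing its group, with C6 as the carbonyl carbon bonded to O4. The reaction energy in electronic energy between the separate, relaxed molecules of the two sides at ωB97M-V/def2-TZVP//B3LYP-D3(BJ)/def2-SVP in the gas phase for the methyl member, -34.4 kcal/mol, is higher than that for the fluoro member, -44.8 kcal/mol.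

That leaves the bond at the neighbour of C8. C6-O4 at the transition state of the fluoro member, 1.79 Å, is longer than that bond at the transition state of the methyl member, 1.71 Å. Does the C6-O4 distance at the transition state go along with the barrier in this pair?

In this pair the lower barrier in electronic energy above the separated molecules at ωB97M-V/def2-TZVP//B3LYP-D3(BJ)/def2-SVP in the gas phase goes with the longer C6-O4 distance at the transition state.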